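`C[C@H]1[CH2:5][C@H:3]1[CH2:8][CH:7]=[O:6]`

Three bonds carry the reaction: O6-H5 forms, while C5-H5 breaks and C3-C8 breaks. The starting aldehyde `C[C@H]1[CH2:5][C@H:3]1[CH2:8][CH:7]=[O:6]` holds a three-membered carbon ring in which C3 and C5 are neighbours. C3 is bonded to the methylene carbon C8 of the side chain. C8 is bonded to the carbonyl carbon C7, and C7 carries the oxygen O6. C5 bears the hydrogen H5. The products are the ring alkene `CC1[CH:5]=[CH:3]1` and the enol `[OH:6][CH:7]=[CH2:8]`. As drawn, C5-C3 rises to a double bond, C8-C7 rises to a double bond, and C7-O6 drops to a single bond. Counting round the reacting atoms, H5, C5, C3, C8, C7 and O6 close a ring of six atoms, so the hydrogen can pass from carbon to oxygen within one molecule while the side chain leaves.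

The drawn structures leave several things open. Does the path contain an intermediate? Where on the path does the transition state lie? How do the hydrogen's old and new bonds stand relative to each other at the transition state? How high is the barrier?

Two conventions come ahead of the numbers. For the energies, what follows is electronic energy at B3LYP-D3(BJ)/def2-SVP in the gas phase wherever nothing else is named, with each barrier counted from the minimum at the reactant end of the path. For the bonding, the bond orders are of Wiberg's kind, in the IAO basis.

On the number of stages, the calculation gives that the path runs in one stage.

The walk from the reactant end starts with the distance between O6 and H5 and with the link between the ring and the side chain. The calculation gives that at 24% of the stretch of the path in which the bonds change the electronic energy at B3LYP-D3(BJ)/def2-SVP in the gas phase is 37.8 kcal/mol above the minimum at the reactant end of the path, with O6-H5 at 1.73 Å (bond order 0.06), C5-H5 at 1.10 Å (0.87), C3-C8 at 1.98 Å (0.80).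

The next thing to look at is the hydrogen, which sits between its two partners, and the place where each of the three bonds passes its midpoint. For the new bond, O6-H5 reaches half of its change at 53% of the stretch of the path in which the bonds change. For the old bond to hydrogen, C5-H5 reaches half of its change at 53% of that stretch. For the bond to the side chain, C3-C8 reaches half of its change at 51% of that stretch.

The position of the saddle point is the next question. According to the calculation, the transition state lies at 60% of that stretch. In terms of bonding, judged by how far the bond changes have come, the transition state is late. For the hydrogen's two bonds, the calculation finds that C5-H5 and O6-H5 are about equally far along at the transition state.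

Beyond the saddle point, the matter of interest is what remains of the two breaking bonds and how close H5 stands to O6. The calculation gives that at 76% of the stretch of the path in which the bonds change the electronic energy at B3LYP-D3(BJ)/def2-SVP in the gas phase is 69.8 kcal/mol above the minimum at the reactant end of the path, with O6-H5 at 1.02 Å (bond order 0.71), C5-H5 at 1.74 Å (0.14), C3-C8 at 2.41 Å (0.16).

The height of the saddle point remains. The path's own level yields a barrier of 71.8 kcal/mol in electronic energy above the minimum at the reactant end of the path at B3LYP-D3(BJ)/def2-SVP in the gas phase. A single-point energy on the same geometries yields a barrier of 75.7 kcal/mol in electronic energy above the minimum at the reactant end of the path at ωB97M-V/def2-TZVP//B3LYP-D3(BJ)/def2-SVP in the gas phase.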